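`C[C@:3]1(c2ccncc2)[CH2:4][O:6][C:2]1=O>>C[C:3](c1ccncc1)=[C:2]=O.[CH2:4]=[O:6]`

`C[C@:3]1(C2CCC2)[CH2:4][O:6][C:2]1=O>>C[C:3](C1CCC1)=[C:2]=O.[CH2:4]=[O:6]`

The two reactions shown share their class: either one, taken from left to right as drawn, is a [2+2] cycloreversion of a beta-lactone to a ketene and a carbonyl compound.

Notes to self. What both members share: on the left-hand side stands one molecule, a four-membered ring of C2, C3, C4 and O6, where C2 is the carbonyl carbon, C4 is a methylene carbon, and C3 carries a methyl group and the varied group. On the right-hand side stand two molecules: a ketene, with C3 doubly bonded to C2 and C2 doubly bonded to its oxygen, and formaldehyde, made of C4 and O6. For both members, C3-C4 breaks and O6-C2 breaks, so the ring is gone. C3-C2 rises to a double bond and C4-O6 rises to a double bond. No new pair of atoms becomes bonded. The one change between the members is the group on C3. In the 4-pyridyl member it is a pyridine ring, six atoms with one nitrogen, attached through the ring carbon opposite that nitrogen; in the cyclobutyl member it is a saturated ring of four carbons, attached through one of them. On each side of either reaction that group sits directly on C3, an atom whose bonds change.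

Which member has the lower, that is the more negative, reaction energy is said only for differences above 1.0 kcal/mol; right-hand side less left-hand side, taken between the separate, relaxed molecules of the two sides: that is either member's reaction energy; the four numbers rest on the structures optimised at B3LYP-D3(BJ)/def2-SVP, on which the harmonic frequencies are computed at the same level; only the kind of energy changes; level and medium stay B3LYP-D3(BJ)/def2-SVP and the gas phase; free energy is meant at 298.15 K, with each molecule as an ideal gas at 1 atm; two product molecules have more free motion than the one reactant had, and only the free energy counts that gain of entropy. The reaction energies in electronic energy are 33.9 kcal/mol (the 4-pyridyl member) and 40.0 kcal/mol (the cyclobutyl member), so that the 4-pyridyl member lies 6.1 kcal/mol lower. For the reaction energy in free energy the calculation returns 16.9 kcal/mol for the 4-pyridyl member and 22.1 kcal/mol for the cyclobutyl member: the 4-pyridyl member is lower in reaction energy by 5.2 kcal/mol. On paper, the cyclobutyl member's reaction forwards and the 4-pyridyl member's backwards add up to an exchange, whose energy is the cyclobutyl member's reaction energy less the 4-pyridyl member's. The shifts from electronic energy to free energy are -17.0 kcal/mol (the 4-pyridyl member) and -17.9 kcal/mol (the cyclobutyl member): the difference goes from +6.1 kcal/mol to +5.2 kcal/mol, a change of 0.9 kcal/mol. From 138 reactions of this class 170 pairs were formed and counted: a pair's difference changes by a median of 0.6 kcal/mol, against 17.6 kcal/mol for a reaction energy alone, both as sizes; in eight pairs out of ten the change is 1.1 kcal/mol or less; a lower member is named in electronic energy in 136 pairs; in free energy that member stays lower in 124, gives way in none, and the call is too close in 12; this pair is part of that count. For one more pair from the class, carry the difference in electronic energy over unchanged; eight times out of ten the difference in free energy lies within 1.1 kcal/mol of that; the lower member stays the lower in 124 of 136 pairs that can be ranked; for a single reaction energy the median shift is 17.6 kcal/mol, two times the difference's 0.6 kcal/mol or more; what is measured is the change of the kind of energy, not the error of the harmonic treatment. The rule, applied to this pair, misses by 0.9 kcal/mol, within the 1.1 kcal/mol allowed; in electronic energy as in free energy, the lower reaction energy belongs to the 4-pyridyl member.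

How often such an estimate holds was counted on some computed cases of the class; for further cases it may hold less often.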